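What does it take to close this diene into a four-membered ring, `C[C:1](C)=[CH:7]/[C:5](C)=[CH:4]/C>>C[C:1]1(C)[CH:7]=[C:5](C)[CH:4]1C`, and what does the transition state of that closure look like?

The forecaster's opening thought on seeing these structures was that C1 and C4 would join as the two ends of a conjugated diene. Let us read the drawing in the same way. C1 carries two methyl groups, while C4 and C5 carry one each. C1-C4 forms and closes a ring of four carbons. C5-C7 rises to a double bond, C5-C4 drops to a single bond, and C1-C7 drops to a single bond.

The forecaster reasoned that the price would be the lost conjugation and the making of a four-membered ring. It mistakenly thought that methyl groups around the central single bond would repel each other in the shape needed for closure (in that shape the inner methyl on C1 faces the hydrogen on C4, not another methyl), and that this would push the reactant up. The barrier should then sit a bit below that of a bare diene. The forecaster assumed that this kind of closure would be uphill, and it reasoned that this would shift the transition state toward the product side. C1 and C4 should still stand apart at that point, though the geometry should already resemble the ring. The forecaster concluded that the transition state would be late.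

With those expectations in mind, let us turn to the calculation. What follows is electronic energy at ωB97M-V/def2-TZVP on geometries from B3LYP-D3(BJ)/def2-SVP in the gas phase wherever nothing else is named, with each barrier counted from the minimum at the reactant end of the path. Start with the height of the climb. Closing the ring costs a 43.7 kcal/mol barrier in electronic energy above the minimum at the reactant end of the path at ωB97M-V/def2-TZVP//B3LYP-D3(BJ)/def2-SVP in the gas phase. The blind forecast of 40.0 kcal/mol for the barrier in electronic energy above the minimum at the reactant end of the path at ωB97M-V/def2-TZVP//B3LYP-D3(BJ)/def2-SVP in the gas phase came out 3.7 kcal/mol too low. The energy balance of the whole step stands at a reaction energy of 5.3 kcal/mol in electronic energy between the minima at the two ends of the path at ωB97M-V/def2-TZVP//B3LYP-D3(BJ)/def2-SVP in the gas phase. The path has a single stage.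

Now look at the new bond itself. The optimised structure has a C1-C4 distance of 2.20 Å at the transition state. The forecast of 2.15 Å for C1-C4 came out 0.05 Å too short, which counts as a hit. The same pair of carbons then ends with a C1-C4 distance of 1.59 Å at the product end of the path.

To follow the electrons, we need two further measures. The charges are IAO charges and the bond orders are of Wiberg's kind, in the IAO basis, at B3LYP-D3(BJ)/def2-SVP. Take the two carbons of the new bond. The calculation assigns a charge of -0.14 e on C4 at the reactant end of the path, then a charge of -0.12 e on C4 at the transition state. For the other carbon it assigns a charge of 0.03 e on C1 at the reactant end of the path, then a charge of 0.06 e on C1 at the transition state.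

How far has the bonding come? The forming bond has a bond order of 0.53 for C1-C4. C1-C4 has covered 53% of the way to its product bond order. The remaining three changing bonds show a bond order of 1.31 for C5-C4, a bond order of 1.56 for C5-C7 and a bond order of 1.31 for C1-C7. On where the closure stands along its path, the blind forecast that the transition state would be late does not hold: this is a central transition state.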